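Start with the bonds to be made and changed, and read them from the reaction as drawn: `[CH:8]#[N+:2][S-:1].c1coc([C:3]2=[CH:4]CCC2)n1>>c1coc([C@@:3]23CCC[C@@H:4]2[S:1][N:2]=[CH:8]3)n1`. As drawn, from left to right, this step is a 1,3-dipolar cycloaddition of a nitrile sulfide to an alkene.

Which bonds have to be made? Two: C8-C3 and S1-C4. Which bonds change without breaking? Two again: C8-N2 and C3-C4. Look at the molecule on the left of the arrow. It is a chain of three heavy atoms, C8, N2 and S1, with one hydrogen on C8. You see a triple bond between C8 and N2, a formal positive charge on N2 and a formal negative charge on S1. Its two ends, C8 and S1, are the atoms that take up new partners, and N2 in the middle gets no new neighbour.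

Now the second molecule. It is a cyclopentene, a five-membered carbon ring with its double bond between C3 and C4. The three remaining ring carbons are methylene groups. What sits on the two alkene carbons? C4 carries one hydrogen. C3 carries no hydrogen; it bears an oxazole ring, attached through the ring carbon that lies between that ring's oxygen and nitrogen. The oxazole ring takes no part in the bond changes as drawn.

Which end bonds to which? C8, the carbon end of the chain, bonds to C3, the carbon with the oxazole ring, and S1 bonds to C4, the carbon with the hydrogen. C3-C4 drops to a single bond, and C8-N2 is a double bond in the product. What is new there is a five-membered ring of C3, C4, S1, N2 and C8, fused to the carbon ring along C3-C4 and free of formal charges. C3 now bears the oxazole ring, C8, C4 and a methylene group, C4 bears S1 and its hydrogen, and both are drawn as stereocentres.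

In this class two molecules meet at the saddle point; level, geometries and harmonic frequencies: B3LYP-D3(BJ)/def2-SVP; ideal gases, 298.15 K, 1 atm each; barriers count from the separated molecules. Added here are the changes in zero-point energy and thermal enthalpy and the entropy term, which is minus the temperature times the change in entropy. The barrier goes from 3.6 kcal/mol in electronic energy to 16.2 kcal/mol in free energy: by +12.6 kcal/mol. The entropy term alone comes to +12.2 kcal/mol: at the saddle point two molecules move as one unit, and free motion has turned into vibration. Over 491 counted reactions of the class: a median of +13.3 kcal/mol, +12.2 kcal/mol to +14.8 kcal/mol for four in five; here it lies inside that range. What to try on a further reaction of the class: add 13.3 kcal/mol, allow a margin of 1.5 kcal/mol; at least four cases in five stayed inside that. For this reaction the sum is 16.9 kcal/mol, the computed barrier 16.2 kcal/mol: a gap of 0.7 kcal/mol, inside the margin.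

How often such an estimate holds was counted on some computed cases of the class; for further cases it may hold less often.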